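Student: In `C[NH:1][C:9](=O)[N:2]=[C:7](N)N>>C[NH:1][C:7](N)(N)[N:2]=[C:9]=O`, how does the methylamino nitrogen get from one carbon to the other, and what does the move cost?

Tutor: Begin with the bookkeeping of bonds. N1-C7 forms and N1-C9 breaks. Those are the two events that the drawing demands. N1 is the nitrogen that carries the methyl group and one hydrogen. In the reactant `C[NH:1][C:9](=O)[N:2]=[C:7](N)N` it is attached to C9, the carbonyl carbon. C9 is linked through N2 to C7, the carbon that bears two amino groups. In the product `C[NH:1][C:7](N)(N)[N:2]=[C:9]=O` N1 is bonded to C7, which now holds four single bonds to nitrogen, while C9 is left between N2 and oxygen with a double bond on each side. Accordingly C7-N2 drops to a single bond and C9-N2 rises to a double bond.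

Now look at the shape. N1, C9, N2 and C7 are the reacting atoms, and N1 has to reach C7 while still held by C9, so the transition state is a ring of four atoms. What do the two bonds to N1 look like there? The geometry, optimised at B3LYP-D3(BJ)/def2-SVP, shows that N1-C7 at the transition state, 1.76 Å, is longer than N1-C9, 1.59 Å. For reference, the calculation gives N1-C9 measuring 1.39 Å at the reactant end of the path and N1-C7 measuring 1.46 Å at the product end of the path.

Distances of different bonds are awkward to weigh against each other, and bond orders give another view. Which of the two events has come further? N1-C7 has come 60% of the way from its reactant to its product Wiberg bond order at the transition state, whereas N1-C9 has come 36% of the way from its reactant to its product Wiberg bond order. In short, at the transition state N1-C7 is further along than N1-C9.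

And the two bonds of the ring that stay in place? The calculation gives C7-N2 with a Wiberg bond order (IAO basis) of 1.06 at the transition state and C9-N2 with a Wiberg bond order (IAO basis) of 1.44.

Where between the two ends does the saddle point lie? By these measures this is a central transition state.

That leaves the energies, taken at B3LYP/def2-SVP on that geometry in the gas phase. How much must be paid to pass through the four-membered ring? This level of theory gives a barrier of 39.7 kcal/mol in electronic energy above the minimum at the reactant end of the path at B3LYP/def2-SVP//B3LYP-D3(BJ)/def2-SVP in the gas phase. And where does the step end? The same calculation yields a reaction energy of 18.4 kcal/mol in electronic energy between the minima at the two ends of the path at B3LYP/def2-SVP//B3LYP-D3(BJ)/def2-SVP in the gas phase.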